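`O=C(C(F)(F)F)[C:7]1=[CH:5][C:8](=O)[C@H:1]1Cl`

A: Start with the left side. C7 carries the trifluoroacetyl group and a double bond to C5, C8 is the ring carbonyl carbon, and C1 carries chlorine and one hydrogen. The reactant is a four-membered ring. The step as drawn is `O=C(C(F)(F)F)[C:7]1=[CH:5][C:8](=O)[C@H:1]1Cl>>O=C(C(F)(F)F)/[C:7]([CH:5]=[C:8]=O)=[CH:1]/Cl`.

B: Which bonds change?

A: C8-C1 breaks. C7-C1 rises to a double bond, C8-C5 rises to a double bond, and C5-C7 drops to a single bond.

The step drawn here, read from left to right, is an electrocyclic ring opening of a cyclobutenone to a vinylketene.

B: What would one expect for the height, from the structures alone?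

A: The forecaster pictured the chlorine on C1 rotating inward toward the ketene fragment. That inward turn should cost energy, and the forecaster judged that this penalty would outweigh the help from the trifluoroacetyl group. It expected a barrier above that of a plain cyclobutenone opening.

B: And the product's energy?

A: The forecaster reasoned that the opening would convert a carbon-carbon bond into a cumulated ketene. It expected the conjugation of the trifluoroacetyl group to offset this only in part, which would leave the product above the reactant.

B: So how high is the saddle point?

A: What follows is electronic energy at ωB97M-V/def2-TZVP on geometries from B3LYP-D3(BJ)/def2-SVP in the gas phase wherever nothing else is named, with each barrier counted from the reactant at its lowest located minimum. The calculation gives a barrier of 34.2 kcal/mol in electronic energy above the reactant at its lowest located minimum at ωB97M-V/def2-TZVP//B3LYP-D3(BJ)/def2-SVP in the gas phase. On this height, the blind forecast of 33.0 kcal/mol for the barrier in electronic energy above the reactant at its lowest located minimum at ωB97M-V/def2-TZVP//B3LYP-D3(BJ)/def2-SVP in the gas phase lies 1.2 kcal/mol under the calculated value and counts as a hit.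

B: Where else can the count begin?

A: The path's own end supplies a barrier of 33.3 kcal/mol in electronic energy above the minimum at the reactant end of the path at ωB97M-V/def2-TZVP//B3LYP-D3(BJ)/def2-SVP in the gas phase.

B: What do other levels make of the same geometries?

A: With the saddle point and the minima on both sides kept as optimised at B3LYP-D3(BJ)/def2-SVP, the barrier in electronic energy above the reactant at its lowest located minimum in the gas phase comes to 30.7 kcal/mol at B3LYP-D3(BJ)/def2-SVP, 31.1 kcal/mol at B3LYP-D3(BJ)/6-31G(d), 34.7 kcal/mol at M06-2X/6-31G(d) and 34.2 kcal/mol at ωB97M-V/def2-TZVP.

B: And each shift against the geometry's own level?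

A: In electronic energy in the gas phase, the change from B3LYP-D3(BJ)/def2-SVP to B3LYP-D3(BJ)/6-31G(d)//B3LYP-D3(BJ)/def2-SVP moves the barrier, counted from the reactant at its lowest located minimum, by 0.4 kcal/mol, which counts as about the same. In electronic energy in the gas phase, the change from B3LYP-D3(BJ)/def2-SVP to M06-2X/6-31G(d)//B3LYP-D3(BJ)/def2-SVP raises the barrier, counted from the reactant at its lowest located minimum, by 4.0 kcal/mol.

B: Where does the step lead?

A: The path ends with a reaction energy in electronic energy between the minima at the two ends of the path at ωB97M-V/def2-TZVP//B3LYP-D3(BJ)/def2-SVP in the gas phase that comes to -9.2 kcal/mol. The calculation also has a reaction energy in electronic energy between the minima at the two ends of the path at B3LYP-D3(BJ)/def2-SVP in the gas phase that comes to -13.3 kcal/mol. The two molecules apart give a reaction energy in electronic energy between the separate, relaxed molecules of the two sides at ωB97M-V/def2-TZVP//B3LYP-D3(BJ)/def2-SVP in the gas phase that comes to -8.3 kcal/mol. The blind forecast of 6.0 kcal/mol for the reaction energy in electronic energy between the separate, relaxed molecules of the two sides at ωB97M-V/def2-TZVP//B3LYP-D3(BJ)/def2-SVP in the gas phase lies 14.3 kcal/mol over the calculated value.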